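`[Pd+:5](<-[P:4](C)(C)C)(<-[OH:6][B-:3](O)(O)[c:1]1sccc1)[c:2]1c2c([nH]c1-c1nc(NCCN3CCCC3)c3c(cccc3)n1)cccc2`

Three groups sit next to the metal Pd5: the phosphorus P4, the hydroxyl oxygen O6, and the ring carbon C2 of an indole. Here is the step: `[Pd+:5](<-[P:4](C)(C)C)(<-[OH:6][B-:3](O)(O)[c:1]1sccc1)[c:2]1c2c([nH]c1-c1nc(NCCN3CCCC3)c3c(cccc3)n1)cccc2>>[Pd:5]([c:1]1sccc1)(<-[P:4](C)(C)C)(<-[OH:6][B:3](O)O)[c:2]1c2c([nH]c1-c1nc3c(cccc3)c(n1)NCCN1CCCC1)cccc2` P4 belongs to trimethylphosphine. O6 is one of three hydroxyl oxygens on B3, and the fourth group on that boron is a thiophene ring, held through C1, the ring carbon beside sulfur. The step is an aryl transfer from boron to palladium (a transmetalation). The thiophene is the group that travels, and the indole stays on Pd5 from start to end. Geometries and energies were computed with OrbMol v2, a neural network potential. The five-membered ring of the indole holds C2 and, on the neighbouring carbon, a quinazoline. An amine arm on that quinazoline runs through two methylene groups to a pyrrolidine ring. The start drawing puts a positive charge on Pd5 and a negative charge on B3, and the end drawing carries neither. At the far end of the arrow, B3 holds three hydroxyl groups and O6 still gives its electrons to Pd5.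

The drawing leaves a few things open. Does C1 already touch the metal before the transfer? Where does it land relative to P4? What happens to O6 along the way? And how much energy does the whole thing take?

The drawing leaves it out, but C1 bridges B3 and Pd5 from the start. Pd5-C1 is 2.35 Å in the first minimum, 2.14 Å at the transition state and 2.04 Å in the second minimum. On the boron side, in the first minimum C1-B3 is 1.65 Å, at the transition state 2.07 Å. The bond Pd5-C1 is completed, and C1-B3 is lost. Now the angles at the metal. In the first minimum the angle C2-Pd5-C1 is 108°, at the transition state 91°, in the second minimum 88°. At the transition state C1 stands opposite P4, and O6 opposite C2. The angle P4-Pd5-C1 goes from 176° at the transition state to 175° in the second minimum. Next, the oxygen that links the two centres. Pd5-O6 goes from 2.14 Å in the first minimum to 2.16 Å at the transition state. B3-O6 is 1.54 Å in the first minimum, 1.46 Å at the transition state and 1.40 Å in the second minimum. The potential was trained to reproduce ωB97M-V/def2-TZVPD results. On to the energies, then. Barriers are measured from the first minimum and given as gas-phase electronic energy. The step takes a barrier of 11.3 kcal/mol. Only one starting conformer was followed. Going backwards from the end form takes a return barrier of 8.5 kcal/mol, and counted from the start, the final form is 2.8 kcal/mol higher. No further arrangement of the groups round palladium was computed.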